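`C[S@@:8](=[O:1])[C:7]1(c2ccco2)CC[CH2:4]1`

H4-O1 must form, and H4-C4 and C7-S8 must break, in the reaction `C[S@@:8](=[O:1])[C:7]1(c2ccco2)CC[CH2:4]1>>C[S:8][OH:1].c1coc([C:7]2=[CH:4]CC2)c1`. The step drawn here, read from left to right, is a sulfoxide syn elimination. The reactant is a methyl sulfoxide whose sulfur, S8, is a stereocentre carrying the methyl group, the oxygen O1 and the ring carbon C7. C7 belongs to a cyclobutane ring as a quaternary centre: besides its two ring neighbours it bears S8 and a furyl group, joined through the furan carbon next to the furan oxygen. C4, one of those ring neighbours, is a methylene carbon, and H4 is one of its two hydrogens. C4-C7 rises to a double bond, S8-O1 drops to a single bond, and the ring of the alkene product is a cyclobutene with the furyl group on C7 and one hydrogen on C4. The other product is methanesulfenic acid, in which S8 carries the methyl group and O1, and O1 now bears the former H4. Gas phase, electronic energies, barriers from the reactant at its lowest located minimum; the geometries come from B3LYP-D3(BJ)/def2-SVP. +15.6 kcal/mol: by so much this step's barrier moves from B3LYP-D3(BJ)/def2-SVP, 24.4 kcal/mol, to ωB97M-V/def2-TZVP, 40.0 kcal/mol. The moves of 121 steps computed alike in its class have the median +12.1 kcal/mol; the middle eight tenths reach from +10.0 kcal/mol to +14.5 kcal/mol: this step lies over the upper end of that span. For a next step computed alike, put the ωB97M-V/def2-TZVP barrier at the B3LYP-D3(BJ)/def2-SVP barrier plus the class's median, allowance 2.4 kcal/mol: eight of ten or more of the counted steps lay inside. The bare distance between this step's two barriers is 15.6 kcal/mol; after the median is added the sum, 36.5 kcal/mol, stands 3.5 kcal/mol away, outside the allowance. The 121 steps counted include this step.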